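`N#C[C:1]1=[CH:4][C@@H:7]2[CH:3]=[CH:11][C@@:6]1(Cl)[CH2:9][CH2:8]2>>N#C[c:1]1[c:6](Cl)[cH:11][cH:3][cH:7][cH:4]1.[CH2:8]=[CH2:9]`

`N#C[C:1]1=[CH:4][C@H:7]2[CH:3]=[CH:11][C@:6]1(c1ccccc1)[CH2:9][CH2:8]2>>N#C[c:1]1[c:6](-c2ccccc2)[cH:11][cH:3][cH:7][cH:4]1.[CH2:8]=[CH2:9]`

As drawn, from left to right, either reaction is a retro-Diels-Alder loss of an alkene from a bicyclooctadiene to an arene.

The single change between the two reactants is the group on C6: a chlorine atom in the chloro member, a phenyl ring in the phenyl member, joined to C6 through one ring carbon. Each reactant is a bicyclic carbon skeleton with C6 and C7 as bridgeheads, and C7 carries a hydrogen atom. Three two-carbon bridges link these bridgeheads. One runs from C6 through C1 and C4 to C7, with C4-C1 drawn as a double bond and a cyano group on C1. Another runs from C6 through C11 and C3 to C7, with C11-C3 drawn as a double bond. The remaining bridge is saturated and runs from C6 through C9 and C8 to C7.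

In both members two bonds break, C6-C9 and C7-C8, and no bond forms between atoms that were apart. C8-C9 rises to a double bond, and C8 and C9 leave as ethene. The six atoms C1, C6, C11, C3, C7 and C4 remain as the ring of the arene. The varied group sits directly on a reacting atom: C6 is one end of the breaking bond C6-C9. In the arene the cyano group stands on C1, and the neighbouring C6 keeps the chlorine atom in the chloro member and the phenyl ring in the phenyl member.

Two barriers that lie 1.0 kcal/mol or less apart count as too close to call; no structure is optimised anew for the other kind of energy: geometries and harmonic frequencies are those of B3LYP-D3(BJ)/def2-SVP; a barrier means, for both members, the height above the reactant at its lowest located minimum; every barrier below is computed at B3LYP-D3(BJ)/def2-SVP in the gas phase; a free energy here means 298.15 K and an ideal gas at 1 atm for every molecule.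

For the chloro member the barrier in electronic energy is 29.3 kcal/mol, for the phenyl member it is 27.7 kcal/mol: the two lie 1.6 kcal/mol apart, and the phenyl member has the lower barrier.

In free energy the barrier is 26.4 kcal/mol for the chloro member and 24.9 kcal/mol for the phenyl member, a gap of 1.5 kcal/mol with the phenyl member as the lower.

Going from electronic energy to free energy, the barrier of the chloro member moves by -2.9 kcal/mol, that of the phenyl member by -2.8 kcal/mol; the gap between the two, counted as the phenyl member's barrier less the chloro member's, changes from -1.6 kcal/mol to -1.5 kcal/mol, by 0.1 kcal/mol.

Across 130 counted pairs of 110 reactions in this class, a barrier's move has a median size of 2.9 kcal/mol, a gap's move one of 0.2 kcal/mol, and eight of ten gaps move by no more than 0.6 kcal/mol; the order that is called in electronic energy, in 61 pairs, stands in free energy in 60, is turned round in none and is too close to call in 1; the class's count takes in this pair too.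

If a further pair of this class is in question, the gap in electronic energy stands for the gap in free energy, give or take 0.6 kcal/mol in eight cases of ten; a single barrier is another matter: its median move, 2.9 kcal/mol, is at least twice the gap's, 0.2 kcal/mol; these numbers leave aside how near the harmonic treatment comes to the truth.

This pair's gap moves by 0.1 kcal/mol, within the allowance of 0.6 kcal/mol; the phenyl member has the lower barrier in electronic energy and in free energy alike: the order holds.

How often such an estimate holds was counted on some computed cases of the class; for further cases it may hold less often.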